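Question: for the rearrangement `CCC/[CH:7]=[CH:2]/[O:4][CH2:3]/[CH:9]=[CH:6]\C>>CCC[C@@H:7]([C@H:6](C)[CH:9]=[CH2:3])[CH:2]=[O:4]`, what does "the barrier" mean, and which numbers can stand under that name?

Start with the reactant `CCC/[CH:7]=[CH:2]/[O:4][CH2:3]/[CH:9]=[CH:6]\C` as drawn. The oxygen O4 joins a vinyl part, C7 and C2, to an allyl part, C3, C9 and C6. C7 carries a propyl chain and C6 carries a methyl group. C2 and C9 bear only hydrogen beside their neighbours in the chain, and C3 is a methylene group. To reach the aldehyde `CCC[C@@H:7]([C@H:6](C)[CH:9]=[CH2:3])[CH:2]=[O:4]`, C7-C6 forms and O4-C3 breaks. C2-O4 rises to a double bond, and C3-C9 rises to a double bond. C7-C2 drops to a single bond, and C9-C6 drops to a single bond. The six reacting atoms form a ring at the transition state, and its shape is a boat.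

The forecaster reasoned that plain alkyl groups would leave the electronic character close to that of the unsubstituted system. It reasoned that a boat would align the forming and breaking bonds unfavourably, and that the two alkyl groups would add repulsion over the ring. The forecaster thought that the extended reactant would also have to fold up, so the barrier was expected to stand above that of a chair. For the reaction energy, the forecaster argued that trading a carbon-oxygen single bond and a carbon-carbon pi bond for a carbon-carbon single bond and a carbonyl pi bond should release energy. It thought that the terminal vinyl group of the product would take back some of that release.

Every energy needs a convention: the level is ωB97M-V/def2-TZVP//B3LYP-D3(BJ)/def2-SVP in the gas phase and the energies are given in electronic energy, unless something else is named; a barrier is counted from the reactant at its lowest located minimum. For the saddle point the calculation finds a 37.7 kcal/mol barrier in electronic energy above the reactant at its lowest located minimum at ωB97M-V/def2-TZVP//B3LYP-D3(BJ)/def2-SVP in the gas phase. The blind forecast of 34.0 kcal/mol for the barrier in electronic energy above the reactant at its lowest located minimum at ωB97M-V/def2-TZVP//B3LYP-D3(BJ)/def2-SVP in the gas phase lies 3.7 kcal/mol under the calculated value. For the two sides of the equation, the blind forecast of -16.0 kcal/mol for the reaction energy in electronic energy between the separate, relaxed molecules of the two sides at ωB97M-V/def2-TZVP//B3LYP-D3(BJ)/def2-SVP in the gas phase lies 0.1 kcal/mol over the calculated value and counts as a hit.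

Now the same saddle point in other kinds of energy. With the vibrations included, going from electronic energy to electronic energy with zero-point energy at B3LYP-D3(BJ)/def2-SVP in the gas phase lowers the barrier, counted from the reactant at its lowest located minimum, by 1.7 kcal/mol. One kind further, going from electronic energy to enthalpy at B3LYP-D3(BJ)/def2-SVP in the gas phase lowers the barrier, counted from the reactant at its lowest located minimum, by 2.1 kcal/mol. The free energy of activation is the difference in free energy between the transition state and the reactant, the quantity that enters the rate constant in transition state theory. In its harmonic form, going from electronic energy to free energy (harmonic, 1 atm) at B3LYP-D3(BJ)/def2-SVP in the gas phase moves the barrier, counted from the reactant at its lowest located minimum, by 0.3 kcal/mol, which counts as about the same. With the low modes treated after Grimme and the other standard state, the same climb comes out as a 36.8 kcal/mol barrier in free energy (low modes after Grimme, 1 M) above the reactant at its lowest located minimum at ωB97M-V/def2-TZVP//B3LYP-D3(BJ)/def2-SVP in the gas phase.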